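`C=[C:1]([CH:7]=O)/[C:3](C)=[CH:5]\O`

Student: In this rearrangement the formyl group seems to hop from one carbon to another; how do I follow that along the path?

Tutor: Begin with the ring of atoms in which the bonds change. It has four members: C1, C3, C5 and the formyl carbon C7. Write the reaction out with its labels, `C=[C:1]([CH:7]=O)/[C:3](C)=[CH:5]\O>>C=[C:1]=[C:3](C)[CH:5](O)[CH:7]=O`, and trace the ring in the reactant `C=[C:1]([CH:7]=O)/[C:3](C)=[CH:5]\O`. C7 is bonded to C1, C1 is bonded to C3 by a single bond, and C3 carries a methyl group and a double bond to C5, which bears the hydroxyl group. Between C5 and C7 there is nothing drawn, so the ring is open on that side.

Now read the product `C=[C:1]=[C:3](C)[CH:5](O)[CH:7]=O`. The formyl carbon sits on C5, next to the hydroxyl group, and C1 has become the middle carbon of a cumulated pair of double bonds. Four things follow from the drawings alone. C5-C7 forms. C1-C7 breaks. C3-C1 rises to a double bond. C3-C5 drops to a single bond. The aldehyde oxygen, the hydroxyl group, the methyl group and the terminal methylene end are carried along as they are drawn.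

That leaves the questions which the drawings cannot answer. How high is the climb? Where on the path does the transition state lie? Does everything happen in a single sweep, or is there a pause on the way? And how does the formyl carbon stand between its two partners at the top?

Two conventions are needed to walk the path. On the energies, barriers are counted from the minimum at the reactant end of the path; unless something else is named they are given in electronic energy, in the gas phase, at B3LYP-D3(BJ)/def2-SVP. On the bonds, by bond order is meant the Wiberg bond order in the IAO basis.

Look at C7 and its two partners near the reactant end. 25% into the stretch of the path in which the bonds change, the electronic energy at B3LYP-D3(BJ)/def2-SVP in the gas phase stands at 38.3 kcal/mol above the minimum at the reactant end of the path; C5-C7 is 2.42 Å long (bond order 0.09), C1-C7 is 1.65 Å long (0.86).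

Next, go to the top of the path and keep your eye on the same two distances. As for its place, the transition state comes at 59% of the stretch of the path in which the bonds change. At that spot the formyl carbon hangs between both carbons: 59% into the stretch of the path in which the bonds change, the electronic energy at B3LYP-D3(BJ)/def2-SVP in the gas phase stands at 71.0 kcal/mol above the minimum at the reactant end of the path; C5-C7 is 2.03 Å long (bond order 0.39), C1-C7 is 2.06 Å long (0.40). Comparing the two bonds there, C1-C7 is further along than C5-C7 at the transition state. Each bond also has its own midpoint: C1-C7 reaches half of its change at 53% of the stretch of the path in which the bonds change, and C5-C7 reaches half of its change at 64% of that stretch. For the character of the saddle point, judged by how far the bond changes have come, the transition state is central. On the matter of a pause, along the path the bonds change in one stage.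

So how high is the climb? The path's own top corresponds to a 71.0 kcal/mol barrier in electronic energy above the minimum at the reactant end of the path at B3LYP-D3(BJ)/def2-SVP in the gas phase. A single-point energy on the same geometries yields a 71.9 kcal/mol barrier in electronic energy above the minimum at the reactant end of the path at ωB97M-V/def2-TZVP//B3LYP-D3(BJ)/def2-SVP in the gas phase.

Finally, follow C7 to the product end and see where it has settled relative to C5 and C1. 99% into the stretch of the path in which the bonds change, the electronic energy at B3LYP-D3(BJ)/def2-SVP in the gas phase stands at 36.5 kcal/mol above the minimum at the reactant end of the path; C5-C7 is 1.60 Å long (bond order 0.87), C1-C7 is 2.52 Å long (0.07).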